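`CC(=O)N(C)c1cc[c:3]([O:2]/[CH:9]=[N:6]/C)nc1`

This case concerns one step on a pyridine ring, and the structures alone show which atoms are involved. C3 is a ring carbon with the ring nitrogen as its neighbour, and in the reactant it carries O2. O2 is bonded in turn to C9, a carbon that bears one hydrogen, and C9 is double-bonded to N6, which bears a methyl group. The ring carbon opposite C3 holds an amide nitrogen with a methyl group and an acetyl group, and that substituent is drawn alike on both sides.

The step as drawn is `CC(=O)N(C)c1cc[c:3]([O:2]/[CH:9]=[N:6]/C)nc1>>CC(=O)N(C)c1cc[c:3]([N:6](C)[CH:9]=[O:2])nc1`. As drawn, from left to right, this step is a Chapman rearrangement.

Reading the two sides against each other, the chain of O2, C9 and N6 hangs from C3 by O2 on the left and by N6 on the right. C3-N6 forms and C3-O2 breaks. Within the chain, O2-C9 rises to a double bond and C9-N6 drops to a single bond, which leaves O2 as the oxygen of a formyl group on N6. The hydrogen stays on C9 and the methyl group stays on N6 on both sides. The ring carbon C3 thus trades an oxygen neighbour for a nitrogen neighbour, while the ring itself keeps its atoms.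

Two conventions govern what comes next. The setting, unless another is named: electronic energy, B3LYP-D3(BJ)/def2-SVP, the gas phase, with a barrier measured from the minimum at the reactant end of the path. Bond orders are Wiberg bond orders in the IAO basis and charges are IAO charges.

The atoms to watch on the path are C3 and its two partners, N6 and O2. 27% into the stretch of the path in which the bonds change, the electronic energy at B3LYP-D3(BJ)/def2-SVP in the gas phase stands at 36.6 kcal/mol above the minimum at the reactant end of the path; C3-N6 is 1.95 Å long (bond order 0.32), C3-O2 is 1.62 Å long (0.69).

Where does the transition state lie? The transition state comes at 36% of the stretch of the path in which the bonds change.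

How high does that saddle point stand? The climb to it comes out as a barrier of 39.5 kcal/mol above the minimum at the reactant end of the path, in electronic energy at B3LYP-D3(BJ)/def2-SVP in the gas phase, alongside a barrier of 40.7 kcal/mol above the minimum at the reactant end of the path, in electronic energy at ωB97M-V/def2-TZVP//B3LYP-D3(BJ)/def2-SVP in the gas phase.

How far have the bond changes come at that saddle point? Judged by how far the bond changes have come at the transition state, 45% on average (under 40% early, over 60% late), the transition state is central; the per cent of the stretch says where it lies on the way, which is another measure. Along the path the bonds change in one stage.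

On the far side of the saddle point, the atoms to read are again C3, N6 and O2. 99% into the stretch of the path in which the bonds change, the electronic energy at B3LYP-D3(BJ)/def2-SVP in the gas phase stands at 10.5 kcal/mol below the minimum at the reactant end of the path; C3-N6 is 1.44 Å long (bond order 0.95), C3-O2 is 2.49 Å long (0.01).

The path goes on beyond the point at 99% of that stretch: the energy there is still 14.2 kcal/mol above the minimum at the product end of the path. The calculation gives a reaction energy of -24.7 kcal/mol between the minima at the two ends of the path, in electronic energy at B3LYP-D3(BJ)/def2-SVP in the gas phase.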